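What sits on the reacting atoms? In `CO[B:2](OC)[CH2:9]/[CH:8]=[CH:6]/Cl` the boron B2 carries two methoxy groups and the methylene carbon C9, and the chlorine stands on C6 at the other end of the allyl unit. In `C=C[CH:1]=[O:5]` the carbonyl carbon C1 bears a vinyl group. To reach `C=C[C@H:1]([C@H:6](Cl)[CH:8]=[CH2:9])[O:5][B:2](OC)OC`, C6-C1 forms, B2-O5 forms and C9-B2 breaks. C8-C9 rises to a double bond, while C6-C8 and O5-C1 each drop to a single bond. At the transition state the reacting atoms form a ring of six atoms, a chair.

How high should the saddle point lie? The forecaster reasoned that the methoxy groups feed lone-pair density into the empty orbital on boron, and that this would temper its pull on the carbonyl oxygen. It expected the chlorine to make the allyl terminus a poorer nucleophile than in the parent allyl case. For the energy released, the forecaster argued that a boron-carbon bond and a carbonyl pi bond would be traded for a boron-oxygen bond and a carbon-carbon bond. It thought that the lost conjugation of the enal should take some of that release back, and that the move of chlorine from a vinylic to an alkyl carbon would cost something too.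

Before any number, the convention has to be known: the level is ωB97M-V/def2-TZVP//B3LYP-D3(BJ)/def2-SVP in the gas phase and the energies are given in electronic energy, unless something else is named; a barrier is counted from the separated molecules. The computed saddle point has a barrier of 9.2 kcal/mol in electronic energy above the separated molecules at ωB97M-V/def2-TZVP//B3LYP-D3(BJ)/def2-SVP in the gas phase. On the barrier, the blind forecast of 13.0 kcal/mol for the barrier in electronic energy above the separated molecules at ωB97M-V/def2-TZVP//B3LYP-D3(BJ)/def2-SVP in the gas phase was 3.8 kcal/mol too high. The two sides of the step are separated by a reaction energy of -40.5 kcal/mol in electronic energy between the separate, relaxed molecules of the two sides at ωB97M-V/def2-TZVP//B3LYP-D3(BJ)/def2-SVP in the gas phase. The blind forecast of -22.0 kcal/mol for the reaction energy in electronic energy between the separate, relaxed molecules of the two sides at ωB97M-V/def2-TZVP//B3LYP-D3(BJ)/def2-SVP in the gas phase was 18.5 kcal/mol too high.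

Which kind of energy is meant? With vibrations in their ground state, going from electronic energy to electronic energy with zero-point energy at B3LYP-D3(BJ)/def2-SVP in the gas phase raises the barrier, counted from the separated molecules, by 1.5 kcal/mol. The enthalpy of activation is the difference in heat content between the saddle point and the starting molecules, thermal energy included. For this step going from electronic energy to enthalpy at B3LYP-D3(BJ)/def2-SVP in the gas phase moves the barrier, counted from the separated molecules, by 0.3 kcal/mol, which counts as about the same. Next, going from electronic energy to free energy (harmonic, 1 atm) at B3LYP-D3(BJ)/def2-SVP in the gas phase raises the barrier, counted from the separated molecules, by 16.6 kcal/mol. Treating the low modes differently, the calculation gives a barrier of 25.3 kcal/mol in free energy (low modes after Grimme, 1 atm) above the separated molecules at ωB97M-V/def2-TZVP//B3LYP-D3(BJ)/def2-SVP in the gas phase. With the other standard state comes a barrier of 23.9 kcal/mol in free energy (harmonic, 1 M) above the separated molecules at ωB97M-V/def2-TZVP//B3LYP-D3(BJ)/def2-SVP in the gas phase.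

What does the choice of level do on the same geometries? Side by side, keeping the structures of the saddle point and of the minima on both sides as B3LYP-D3(BJ)/def2-SVP gave them, the barrier in electronic energy above the separated molecules in the gas phase is 0.3 kcal/mol at B3LYP-D3(BJ)/def2-SVP, 2.2 kcal/mol at M06-2X/6-31G(d), 12.5 kcal/mol at ωB97X-D/def2-TZVP and 9.2 kcal/mol at ωB97M-V/def2-TZVP.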